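The bonds to be made and broken are read off the reaction as drawn: `Fc1cc(F)cc([C:6](=[O:8])[N-:4][N+:1]#[C:3]c2ccccc2)c1>>Fc1cc(F)cc(-[c:6]2[o:8][c:3](-c3ccccc3)[n:1][n:4]2)c1`. The step drawn here, read from left to right, is a ring closure of an N-acyl nitrile imine to a 1,3,4-oxadiazole. The reactant is an open chain that carries a pair of formal charges on two nitrogens joined to each other: N4 bears the negative charge and N1 the positive one. On one side of this pair, N4 is bonded to the carbonyl carbon C6, whose double bond goes to O8. On the other side, N1 is triple-bonded to C3. C3 bears an unsubstituted phenyl ring. C6 bears a phenyl ring with two fluorine atoms, each meta to C6. The product has no formal charges, and its centre is a five-membered ring of one oxygen, two nitrogens and two carbons. That ring runs from O8 through C3, N1, N4 and C6 and back to O8. The one new bond is C3-O8, which joins the carbonyl oxygen to the carbon at the other end of the chain and closes the ring. No bond is drawn as broken. As drawn, C3 has two neighbours in the reactant, N1 and its phenyl ring, and three in the product, where O8 is the added one. C6-O8 drops to a single bond, which leaves O8 bridging C3 and C6. N4-C6 rises to a double bond. C3-N1 drops from a triple bond to a double bond. The energies are electronic, in the gas phase; one set of geometries, optimised at B3LYP-D3(BJ)/def2-SVP, serves both levels; by reaction energy is meant the difference between the reactant and the product, each at its lowest located minimum. For this step the calculation gives a reaction energy of -36.2 kcal/mol at M06-2X/def2-TZVP and of -39.6 kcal/mol at ωB97M-V/def2-TZVP; that is a shift of -3.4 kcal/mol. In this class, with 134 steps counted, the shift has its median at -3.3 kcal/mol; -3.6 kcal/mol to -3.1 kcal/mol holds eight of ten; this step, one of those counted, lies inside that span. With a further step of this class in hand, its reaction energy at M06-2X/def2-TZVP less 3.3 kcal/mol stands for the one at ωB97M-V/def2-TZVP; the margin is 0.3 kcal/mol (how far the span above reaches from its median); that margin is on the change of level alone. Applied to this step, the rule turns -36.2 kcal/mol into -39.5 kcal/mol (less 3.3 kcal/mol), where ωB97M-V/def2-TZVP gives -39.6 kcal/mol, 0.1 kcal/mol away, inside the margin.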